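Which bonds change when `CC(C)/[CH:5]=[S+:6]/[O-:4].Fc1cccc([CH:8]=[CH2:1])c1>>CC(C)[C@@H:5]1[S:6][O:4][CH2:1][C@H:8]1c1cccc(F)c1` runs, and how high is the barrier of that step?

Start with the bonds. Two bonds have to be made: C5-C8 and O4-C1 are the new bonds. Nothing has to break outright as drawn. C5-S6 drops to a single bond, and C8-C1 drops to a single bond.

Now read the two reactants. In the one with the isopropyl group, C5 carries that group and one hydrogen and is double-bonded to S6. S6 is drawn with a formal positive charge and is singly bonded to O4, which is drawn with a formal negative charge. The chain C5, S6, O4 therefore has a carbon at one end and an oxygen at the other.

In the other reactant, C8 and C1 are the two carbons of the vinyl group. C8 is bonded to a benzene ring, which bears a fluorine meta to the vinyl group, and C1 is the methylene end.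

The two ends of the three-atom chain meet the two vinyl carbons: C5 bonds to C8, the carbon that bears the ring, and O4 bonds to C1, the methylene end.

Go round the product and you read C5, S6, O4, C1, C8 and back to C5, a five-membered ring with sulfur and oxygen as neighbours. The formal charges are gone, and S6 now has single bonds to C5 and O4. C5 keeps the isopropyl group and C8 keeps the fluorophenyl ring, and these neighbouring carbons are stereocentres, each drawn with a defined configuration.

All of this belongs to one step with one saddle point, where the reacting atoms form a ring of five atoms, in the exo shape.

Energies are electronic, at B3LYP-D3(BJ)/def2-SVP; the barrier is counted from the complex of the two partners; each number in a solvent rests on single points at the gas-phase geometries and is set against the gas phase; 0.5 kcal/mol or less counts as about the same. The calculation gives the step a barrier of 17.2 kcal/mol in the gas phase. In the conductor-like model acetonitrile raises the barrier by 1.2 kcal/mol and toluene raises it by 0.6 kcal/mol. In SMD acetonitrile raises the barrier by 0.4 kcal/mol and toluene lowers it by 0.1 kcal/mol: both count as about the same as in the gas phase. Between the conductor-like model and SMD the barrier differs most for acetonitrile: by 0.8 kcal/mol, SMD's being the lower. Charges are IAO charges. The labelled atoms are C5, S6 and O4 of the reactant with the isopropyl group and C8 and C1 of the vinyl group, and the bonds that change at them are C5-C8 and O4-C1, which form, C5-S6 and C8-C1, which drop to single bonds, and S6-O4, drawn as a single bond on both sides. Signs aside, the labelled atoms bear 0.54 e less charge at the transition state than at the reactant end of the path. In every 100 steps computed alike whose labelled atoms bear over 0.10 e less charge, signs aside, at the transition state, acetonitrile in the conductor-like model lowers the barrier in 31, raises it in 34 and leaves it about the same in 35: this step belongs to the 34 with the higher barrier; in SMD acetonitrile leaves this step's barrier about the same. The def2-SVP basis is too small for the bonds of oxidised sulfur. With the geometries unchanged, a better level, ωB97M-V/def2-TZVP, gives this step a gas-phase barrier of 25.3 kcal/mol.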